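`COC(=O)[N-:8][N+:1](C)=[CH2:7].NC(=O)[CH:6]=[CH2:2]`

Two bonds have to be made: C7-C2 forms and N8-C6 forms. No bond breaks outright. The drawn double bond C7-N1 drops to a single bond, and the drawn double bond C2-C6 drops to a single bond as well. That much can be read from the structures, and it is worth checking against them atom by atom.

One partner is `COC(=O)[N-:8][N+:1](C)=[CH2:7]`. Its methylene end C7 is doubly bonded to N1, which carries a methyl group and a formal positive charge. N1 is bonded to N8, which carries the formal negative charge and the methyl ester carbonyl. The three atoms C7, N1 and N8 form a chain with its reacting atoms at the two ends. The other partner is `NC(=O)[CH:6]=[CH2:2]`. Here C2 is the unsubstituted methylene end of the alkene, and C6 bears the primary amide group. The product is `COC(=O)[N:8]1[N:1](C)[CH2:7][CH2:2][C@@H:6]1C(N)=O`, a five-membered ring made of two nitrogens and three carbons, with a stereocentre at the carbon that holds the amide. The transition state has the endo shape, with the amide partner s-cis.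

What has to be known beyond this? Where on the path does the transition state lie? How high is it? How far apart do the atoms of the new bonds stand at a point on the climb, and how far apart at the end? Does the path pass through anything between the two ends?

A number for a bond needs a definition. In what comes now, by bond order is meant the Wiberg bond order in the IAO basis. An energy needs a convention too: the level is B3LYP-D3(BJ)/def2-SVP in the gas phase and the energies are given in electronic energy, unless something else is named; a barrier is counted from the complex of the two partners.

Begin on the reactant side and look at the two gaps, carbon to carbon and nitrogen to carbon, and at the energy that goes with them. In the calculation, 26% into the stretch of the path in which the bonds change, the electronic energy at B3LYP-D3(BJ)/def2-SVP in the gas phase stands at 4.2 kcal/mol above the complex of the two partners; C7-C2 is 2.38 Å long (bond order 0.24), N8-C6 is 2.39 Å long (0.16).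

Where is the top? According to the computed path, the transition state lies at 34% of the stretch of the path in which the bonds change. As a verdict on its position, judged by how far the bond changes have come, the transition state is early. The geometry there can be inspected in the same terms as above: 34% into the stretch of the path in which the bonds change, the electronic energy at B3LYP-D3(BJ)/def2-SVP in the gas phase stands at 4.7 kcal/mol above the complex of the two partners; C7-C2 is 2.24 Å long (bond order 0.34), N8-C6 is 2.32 Å long (0.23).

How high is that in the usual sense of a barrier? The path's own level yields a barrier in electronic energy above the complex of the two partners at B3LYP-D3(BJ)/def2-SVP in the gas phase that comes to 4.7 kcal/mol. A sceptic asks at once whether a second functional on the same geometry says the same, and the single-point energy there gives a barrier in electronic energy above the complex of the two partners at ωB97M-V/def2-TZVP//B3LYP-D3(BJ)/def2-SVP in the gas phase that comes to 8.2 kcal/mol.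

Next, the progress of each new bond taken by itself. For the carbon-carbon bond, C7-C2 is half changed at 45% of the stretch of the path in which the bonds change. For the nitrogen-carbon bond, N8-C6 is half changed at 61% of that stretch.

Is there a stop on the way, an intermediate with only part of the ring closed? On this point the path runs in one stage.

What remains is the product end. There the things to look at are again the two lengths, their bond orders, and the energy against the starting complex: 99% into the stretch of the path in which the bonds change, the electronic energy at B3LYP-D3(BJ)/def2-SVP in the gas phase stands at 33.0 kcal/mol below the complex of the two partners; C7-C2 is 1.56 Å long (bond order 0.97), N8-C6 is 1.63 Å long (0.87).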